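A sceptic starts with what is actually drawn, at the reactant end of the path: `C[C:2](=[CH2:8])[N-:7][N+:1]#[C:9]C>>C[C:2]1=[N:7][N:1]=[C:9](C)[CH2:8]1`. Read the left side atom by atom. C2 carries a methyl group, a double bond to the methylene end C8 and a single bond to N7. N7 bears the negative charge and is joined to N1, which bears the positive charge. N1 is triple-bonded to C9, and C9 carries the second methyl group. So the chain runs C8, C2, N7, N1, C9, and its two ends are unbonded on the left. On the right the two charges are gone and the drawn molecule holds a five-membered ring.

C9-C8 is the one new bond, and it closes the chain into that ring. C2-C8 drops to a single bond. N7-C2 rises to a double bond. C9-N1 is drawn triple on the left and double on the right.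

The step drawn here, read from left to right, is a 1,5-electrocyclisation of an N-vinyl nitrile imine.

The drawing alone leaves the energy open, so the terms of the calculation come in here. The level is B3LYP-D3(BJ)/def2-SVP in the gas phase and the energies are given in electronic energy, unless something else is named; a barrier is counted from the minimum at the reactant end of the path. The bond orders are of Wiberg's kind, in the IAO basis.

Start with C9 and C8: how far apart do they stand near the opening of the stretch in which the bonds change, and at what energy? At 2% of the stretch of the path in which the bonds change the electronic energy at B3LYP-D3(BJ)/def2-SVP in the gas phase is 13.1 kcal/mol above the minimum at the reactant end of the path, with C9-C8 at 2.70 Å (bond order 0.13).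

C9-C8 is the bond to keep watching. Where does the transition state lie? The transition state comes at 29% of the stretch of the path in which the bonds change. How high is it? The calculation finds a barrier of 17.7 kcal/mol in electronic energy above the minimum at the reactant end of the path at B3LYP-D3(BJ)/def2-SVP in the gas phase. Beside it stands a barrier of 14.6 kcal/mol in electronic energy above the minimum at the reactant end of the path at ωB97M-V/def2-TZVP//B3LYP-D3(BJ)/def2-SVP in the gas phase.

How far has the bond change come at that point? Judged by how far the bond change has come at the transition state, 26% (under 40% early, over 60% late), the transition state is early; the per cent of the stretch says where it lies on the way, which is another measure. Along the path the bonds change in one stage.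

Where is C9-C8 half changed? C9-C8 is half changed at 48% of the stretch of the path in which the bonds change.

What has become of C9-C8 at a point further along the stretch, and of the energy? At 75% of the stretch of the path in which the bonds change the electronic energy at B3LYP-D3(BJ)/def2-SVP in the gas phase is 5.6 kcal/mol below the minimum at the reactant end of the path, with C9-C8 at 1.91 Å (bond order 0.82). At 75% of that stretch the path is not yet at its end: the energy there lies 34.3 kcal/mol above the minimum at the product end of the path. The step has a reaction energy in electronic energy between the minima at the two ends of the path at B3LYP-D3(BJ)/def2-SVP in the gas phase that comes to -39.9 kcal/mol. With the geometries unchanged, a better level, ωB97M-V/def2-TZVP, gives this step a reaction energy of -50.9 kcal/mol.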